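Start with what the drawing shows, and claim nothing beyond it: `CN(C)C(=O)[C:3]1=[CH:6][C@@H:2](C)[O:8]1>>CN(C)C(=O)[C:3](/[CH:6]=[CH:2]/C)=[O:8]`. The molecule on the left holds a four-membered ring. Its members are C3, C6, C2 and O8. C3 carries the dimethylamide group and is double-bonded to C6, which bears one hydrogen. C2 bears a methyl group and one hydrogen, and O8 links C2 to C3. On the right the ring is open: O8-C2 breaks, O8-C3 rises to a double bond, C3-C6 drops to a single bond and C6-C2 rises to a double bond. The dimethylamide group now stands on the new carbonyl carbon C3, and the methyl group on the end of the new double bond. The step drawn here, read from left to right, is a four-electron ring opening of a 2H-oxete.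

What has to be known before anyone quotes a height for this step? Which energy is meant, from which point is it counted, with which method, and in what surroundings? Energies are given in electronic energy at ωB97M-V/def2-TZVP//B3LYP-D3(BJ)/def2-SVP in the gas phase, unless something else is named, and a barrier is counted from the reactant at its lowest located minimum. How high, then, is the saddle point? The calculation finds a barrier of 25.3 kcal/mol in electronic energy above the reactant at its lowest located minimum at ωB97M-V/def2-TZVP//B3LYP-D3(BJ)/def2-SVP in the gas phase.

From where else can the count begin? The step also has a barrier of 25.3 kcal/mol in electronic energy above the minimum at the reactant end of the path at ωB97M-V/def2-TZVP//B3LYP-D3(BJ)/def2-SVP in the gas phase.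

Does another method give another height? Keeping the structures of the saddle point and of the minima on both sides as B3LYP-D3(BJ)/def2-SVP gave them, the barrier in electronic energy above the reactant at its lowest located minimum in the gas phase is 22.4 kcal/mol at B3LYP-D3(BJ)/def2-SVP, 22.3 kcal/mol at B3LYP/6-31G(d), 29.0 kcal/mol at M06-2X/6-31G(d), 28.1 kcal/mol at M06-2X/def2-TZVP and 25.3 kcal/mol at ωB97M-V/def2-TZVP. What does each shift amount to, set against the level that supplied the geometries? Going from B3LYP-D3(BJ)/def2-SVP to B3LYP/6-31G(d)//B3LYP-D3(BJ)/def2-SVP, in electronic energy in the gas phase, moves the barrier, counted from the reactant at its lowest located minimum, by 0.1 kcal/mol, which counts as about the same. Turning to the other functional, going from B3LYP-D3(BJ)/def2-SVP to M06-2X/6-31G(d)//B3LYP-D3(BJ)/def2-SVP, in electronic energy in the gas phase, raises the barrier, counted from the reactant at its lowest located minimum, by 6.6 kcal/mol, and going from B3LYP-D3(BJ)/def2-SVP to M06-2X/def2-TZVP//B3LYP-D3(BJ)/def2-SVP, in electronic energy in the gas phase, raises the barrier, counted from the reactant at its lowest located minimum, by 5.7 kcal/mol.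

The surroundings are the last open question: what does a continuum around the molecule do to the barrier? Going from the gas phase to a conductor-like polarizable continuum model of toluene at B3LYP-D3(BJ)/def2-SVP, in electronic energy, moves the barrier, counted from the reactant at its lowest located minimum, by 0.8 kcal/mol, which counts as about the same, and going from the gas phase to the SMD (solvation model based on density) continuum model of toluene at B3LYP-D3(BJ)/def2-SVP, in electronic energy, moves the barrier, counted from the reactant at its lowest located minimum, by 0.5 kcal/mol, which counts as about the same. The second medium needs its own check. Going from the gas phase to a conductor-like polarizable continuum model of acetonitrile at B3LYP-D3(BJ)/def2-SVP, in electronic energy, lowers the barrier, counted from the reactant at its lowest located minimum, by 1.4 kcal/mol, and going from the gas phase to the SMD (solvation model based on density) continuum model of acetonitrile at B3LYP-D3(BJ)/def2-SVP, in electronic energy, lowers the barrier, counted from the reactant at its lowest located minimum, by 1.2 kcal/mol.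

Where does the step lead? The step has a -24.3 kcal/mol reaction energy in electronic energy between the minima at the two ends of the path at ωB97M-V/def2-TZVP//B3LYP-D3(BJ)/def2-SVP in the gas phase. The path shows a -27.5 kcal/mol reaction energy in electronic energy between the minima at the two ends of the path at B3LYP-D3(BJ)/def2-SVP in the gas phase.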